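In `C[C:12]1=[CH:5][CH2:13][CH2:1][CH:3]=[C:11]1C=O.N#C/[CH:4]=[CH:7]/C#N>>C[c:12]1[cH:5][cH:13][cH:1][cH:3][c:11]1C=O.N#C[CH2:4][CH2:7]C#N`, the bonds to be made are H13-C4 and H1-C7, and the bonds to be broken are H13-C13 and C1-H1. The step drawn here, read from left to right, is a transfer of two hydrogens from a dihydroarene to an alkene, drawn as one step.

The dihydroarene is `C[C:12]1=[CH:5][CH2:13][CH2:1][CH:3]=[C:11]1C=O`, a six-membered carbon ring whose atoms run C12, C5, C13, C1, C3, C11 and back to C12. Its two double bonds are C12-C5 and C3-C11, and C11 is bonded directly to C12. C12 carries a methyl group and C11 a formyl group. C13 and C1 are the ring's two methylene carbons, bonded to each other, and H13 and H1 are one hydrogen on each. The alkene is `N#C/[CH:4]=[CH:7]/C#N`, whose double bond is C4-C7. C4 and C7 each bear one hydrogen and one cyano group, and the two cyano groups stand trans across that bond. C13 gives H13 to C4, and C1 gives H1 to C7.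

The ring of `C[c:12]1[cH:5][cH:13][cH:1][cH:3][c:11]1C=O` is a benzene ring, its six bonds drawn alike, and C13 and C1 now bear one hydrogen each. C13-C1, C13-C5 and C1-C3 gain double-bond character. In `N#C[CH2:4][CH2:7]C#N`, C4 and C7 are joined by a single bond, and each bears two hydrogens and a cyano group.

In this class two molecules meet at the saddle point; its barriers here are measured from the separated molecules, at B3LYP-D3(BJ)/def2-SVP, on that level's own geometries and harmonic frequencies, each gas ideal at 1 atm, 298.15 K. Three terms lead from the electronic barrier to the free energy of activation: zero-point energy, thermal enthalpy, and minus the temperature times the entropy, each as a change. This step's correction, +8.8 kcal/mol, is the barrier in free energy, 28.7 kcal/mol, less the electronic barrier, 19.9 kcal/mol. Two molecules become one unit at the saddle point, so free motion turns into vibration: the entropy term alone comes to +12.5 kcal/mol. Among 50 steps of this class the correction runs from +8.4 kcal/mol to +9.8 kcal/mol in four cases of five, with +8.7 kcal/mol as its median; the step told here lies inside that range. The class's lesson for a further step: electronic barrier plus 8.7 kcal/mol for the barrier in free energy; a margin of 1.1 kcal/mol covered at least four in five counted steps. The rule's answer for this step is 28.6 kcal/mol, the calculated barrier 28.7 kcal/mol; they part by 0.1 kcal/mol: inside the margin. This step's electronic barrier is better taken from ωB97M-V/def2-TZVP, which on the same geometries gives 30.8 kcal/mol.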